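A student asks: what does the transition state of `C[C:7](C)([S@@+:5](c1ccco1)[CH2-:9])[CH3:1]>>c1coc([S:5][CH3:9])c1.C[C:7](C)=[CH2:1]` look like, and how high is its barrier?

The forecaster thought of the carbanion at C9 as an internal base that would reach over to H1 on the methyl carbon C1. As drawn, from left to right, this step is an alpha',beta elimination of a free sulfonium ylide over five centres, the ylide carbon taking the beta hydrogen, giving an alkene and a sulfide. Look first at what is drawn. S5 bears a positive charge and holds the furan ring, C9 and the tertiary carbon C7, and C7 carries C1 and two other methyl groups. One bond forms, H1-C9, and two break, H1-C1 and C7-S5.

Now follow the forecaster's thinking from those structures, one step at a time. The forecaster pictured H1 moving to C9 and C7-S5 stretching in response. It reasoned that the cyclic arrangement of S5, C7, C1, H1 and C9 would need little distortion. The forecaster reasoned that C7 would give up sulfur readily because that carbon should tolerate partial positive charge. The forecaster judged that the ylide carbon would stay basic enough to take the proton, and that the furyl group would help sulfur accept the incoming charge. From these points the forecaster inferred a figure for the barrier. For the geometry it expected a C7-S5 bond stretched well past its normal length but still unbroken. It expected H1-C9 to be clearly under way at the saddle point as well. The forecaster concluded that the transition state would be central, with the bond changes substantial but incomplete.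

Now let us turn to the calculation and take the bonds one at a time. For the forming bond, the calculation gives H1-C9 measuring 1.10 Å at the product end of the path and H1-C9 measuring 1.77 Å at the transition state. The forecast of 1.45 Å for H1-C9 is 0.32 Å shorter than the calculated value. The old bond to the migrating hydrogen comes next, with H1-C1 measuring 1.10 Å at the reactant end of the path and H1-C1 measuring 1.20 Å at the transition state. Then look at the carbon-sulfur bond, with C7-S5 measuring 1.97 Å at the reactant end of the path and C7-S5 measuring 2.44 Å at the transition state. The forecast of 2.40 Å for C7-S5 is 0.04 Å shorter than the calculated value and counts as a hit. The atoms around the moving hydrogen define an angle H1-C1-C7-S5 of 8° at the transition state.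

Lengths are one view of the structure, and bond orders give another. The bond orders are of Wiberg's kind, in the IAO basis and the charges are IAO charges, at B3LYP-D3(BJ)/def2-SVP. The transition state carries a bond order of 0.23 for H1-C9 at the transition state, a bond order of 0.72 for H1-C1 and a bond order of 0.35 for C7-S5. The carbon-carbon bond of the coming alkene shows a bond order of 1.20 for C1-C7. H1-C9 has covered 23% of the way to its product bond order, and H1-C1 has covered 25% of the way to its product bond order. C7-S5 has covered 49% of the way to its product bond order. The three forming and breaking bonds have made 32% of their change in bond order on average, with a synchronicity of 0.75 at the transition state. The blind forecast that the transition state would be central does not hold: this is an early transition state. At the transition state, C7-S5 is further along than H1-C1, and H1-C1 and H1-C9 are about equally far along at the transition state.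

You can also follow the charges on the two ylide atoms. S5 has a charge of 0.72 e on S5 at the reactant end of the path, then a charge of 0.47 e on S5 at the transition state. C9 has a charge of -0.81 e on C9 at the reactant end of the path, then a charge of -0.66 e on C9 at the transition state.

That leaves the energy, the second half of your question. The setting, unless another is named: electronic energy, B3LYP-D3(BJ)/def2-TZVP//B3LYP-D3(BJ)/def2-SVP, the gas phase, with a barrier measured from the minimum at the reactant end of the path. The step as a whole comes to a reaction energy of -37.2 kcal/mol in electronic energy between the minima at the two ends of the path at B3LYP-D3(BJ)/def2-TZVP//B3LYP-D3(BJ)/def2-SVP in the gas phase. Keeping the structures of the saddle point and of the minima on both sides as B3LYP-D3(BJ)/def2-SVP gave them, the barrier in electronic energy above the minimum at the reactant end of the path in the gas phase is 9.3 kcal/mol at B3LYP-D3(BJ)/def2-SVP, 14.3 kcal/mol at PBE0-D3(BJ)/def2-TZVP, 19.0 kcal/mol at ωB97M-V/def2-TZVP, 15.2 kcal/mol at ωB97X-D/6-311+G(d,p) and 12.4 kcal/mol at B3LYP-D3(BJ)/def2-TZVP. The blind forecast of 23.0 kcal/mol for the barrier in electronic energy above the minimum at the reactant end of the path at B3LYP-D3(BJ)/def2-TZVP//B3LYP-D3(BJ)/def2-SVP in the gas phase lies 10.6 kcal/mol over the calculated value.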